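Notes to self, one displacement step: `C1CC([N:2](C)C(C)(C)c2nc3c(cccc3[nH]2)C(=O)N)C1.C=C[CH2:6][Br:5]>>C=C[CH2:6][N@@+:2](C)(C1CCC1)C(C)(C)c1nc2c(C(N)=O)cccc2[nH]1.[Br-:5]`. On the left, N2 is a tertiary amine nitrogen carrying a methyl group, a cyclobutyl ring and a carbon with two methyl groups, and that carbon is joined to the fused ring system bearing the primary amide. C6 is a methylene carbon with Br5 on one side and the vinyl group on the other. Between the two sides N2-C6 forms and C6-Br5 breaks. In the product N2 carries a formal positive charge and Br5 stands alone as bromide.

As drawn, the step is a displacement of halide from an alkyl halide by a tertiary amine.

So how high is the barrier of this step? Which kind of energy belongs with that number, and where does its zero sit? To fix the terms, energies are gas-phase electronic energy, measured from the separated molecules, unless said otherwise. Energies and structures were computed with the neural network potential OrbMol v2. On that footing the step has a 24.3 kcal/mol barrier in electronic energy above the separate molecules. The barrier belongs to a single initial conformer.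

Now the kind of energy, going from the bare electronic energy straight to free energy with Grimme's treatment of low modes. In that treatment each vibration's entropy lies between that of a harmonic oscillator and that of a free rotor, the softer the vibration the closer to the rotor, while zero-point energy and enthalpy stay harmonic. Free energy of this kind gives the saddle point a 40.0 kcal/mol barrier in free energy (low modes after Grimme, 298 K, 1 atm) above the separated molecules. Put as a shift, in free energy, the barrier from the isolated molecules stands 15.7 kcal/mol higher than in electronic energy.

Next, the zero. What happens to the number when the minimum that holds both molecules at once serves as the reference? Here this step shows a 31.6 kcal/mol barrier in electronic energy above the partners' complex. Put as a gap between the two zeros, the electronic barrier is 7.3 kcal/mol higher from the partners' complex than from the separate molecules. The free-energy counterpart is a 34.1 kcal/mol barrier in free energy above the complex of the two partners. The potential was fitted to ωB97M-V/def2-TZVPD.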